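The forecaster saw two drawn molecules, the product, the list of bonds that change, and the method that was to be applied. It saw no length, no energy and no bond order from the calculation itself.

What do the drawings show? Partner A is `[O-:7][N+:4]#[C:8]Cl`, which bears N4, O7 and C8, and partner B is `COC(=O)[C:3]1=[CH:1]C(=O)C=CC1=O`, which bears C1 and C3. Partner A is a chain of three reacting atoms with a chlorine on its carbon end and a formal negative charge on its oxygen end. Partner B is a six-membered ring with two ring carbonyl groups, and the ester group stands on C3. In the product C8-C3 forms and O7-C1 forms, and an additional five-membered ring is fused onto the carbocycle. C3 then bears four carbon neighbours. The whole change reads `Cl[C:8]#[N+:4][O-:7].COC(=O)[C:3]1=[CH:1]C(=O)C=CC1=O>>COC(=O)[C@@:3]12C(=O)C=CC(=O)[C@@H:1]1[O:7][N:4]=[C:8]2Cl`.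

How would the two new bonds look at the saddle point? The forecaster mistook the carbon end of the three-atom chain for its nucleophilic end, which in a nitrile oxide like this one is the oxygen. It expected the double bond of the ring to be electron-poor, because two carbonyl groups flank it and the ester group sits on it. On that basis the forecaster pictured an attack at C3 that should push electron density toward C1, where the neighbouring carbonyl group would take it up. The contact between the two carbons was therefore expected to be the tighter one, while the oxygen should still stand well away from C1. The forecaster thought that the ester group would keep C8 somewhat farther out than at a carbon without such a group.

How high would the barrier be? The forecaster argued that the chlorine should make the three-atom chain a better match for the ring's double bond, which it thought would ease the climb. It assumed that binding two loosely associated molecules into one saddle point would cost entropy on top of the electronic part.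

Where on the path would the saddle point lie? With both new bonds expected to be well short of their final lengths, the forecaster judged that it should come early.

Now the geometry of the optimised saddle point, where the reacting atoms form a ring of five atoms and a conjugated carbonyl group lies s-cis to the reacting double bond. On the carbon side it has C8-C3 measuring 2.26 Å at the transition state. Here the forecast of 2.18 Å for C8-C3 came out 0.08 Å too short, which counts as a hit. On the oxygen side the same structure shows O7-C1 measuring 2.22 Å. The forecast of 2.52 Å for O7-C1 came out 0.30 Å too long. For scale, the finished ring has C8-C3 measuring 1.53 Å at the product end of the path and O7-C1 measuring 1.44 Å.

How far have the bonds come? A convention is needed: by bond order is meant the Wiberg bond order in the IAO basis, by charge the IAO charge, at B3LYP-D3(BJ)/def2-SVP. By that count C8-C3 has made 25% of its change in bond order at the transition state, and O7-C1 has made 26% of its change in bond order. As to the course of the path, along the path the bonds change in one stage. On the position of the saddle point, the blind forecast that the transition state would be early holds: the transition state is early.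

What does the climb cost? For everything that concerns heights, energies are given in free energy (harmonic, 1 atm) at ωB97M-V/def2-TZVP//B3LYP-D3(BJ)/def2-SVP in the gas phase, unless something else is named, and a barrier is counted from the complex of the two partners. The reaction as a whole comes with a -39.2 kcal/mol reaction energy in free energy (harmonic, 1 atm) between the minima at the two ends of the path at ωB97M-V/def2-TZVP//B3LYP-D3(BJ)/def2-SVP in the gas phase. For the climb itself the calculation gives a barrier of 14.0 kcal/mol in free energy (harmonic, 1 atm) above the complex of the two partners at ωB97M-V/def2-TZVP//B3LYP-D3(BJ)/def2-SVP in the gas phase. Against that figure, the blind forecast of 18.5 kcal/mol for the barrier in free energy (harmonic, 1 atm) above the complex of the two partners at ωB97M-V/def2-TZVP//B3LYP-D3(BJ)/def2-SVP in the gas phase came out 4.5 kcal/mol too high.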